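Every bond stays where it is across this step, and both ends are drawn alike, with the same rings joined in the same order: `n1[n:1][c:2](-[c:7]2[cH:5]ccc[c:4]2[Cl:6])[n:9](c1)-[c:3]1cc2oc(-c3ccccc3)nc2c[cH:10]1`. The moving part is C7-C2, the single bond from the chlorophenyl ring to the five-membered triazole ring. You asked what it costs to swing that ring around. The step is a rotation around the bond that joins two aromatic rings, by way of the flat form. Around C7-C2, C5 bears a hydrogen, C4 bears a chlorine, N1 is bare and N9 bears an aryl ring. That aryl ring is the benzene half of a fused benzoxazole group, joined through C3 and carrying a phenyl ring of its own. The origin of the energies and structures is OrbMol v2, which is a neural network potential. A forecast came first, made from the drawing alone.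

The forecaster saw a very uneven setting, with C2 sitting between N1, which carried only a lone pair, and N9, which carried the large fused benzoxazole group. The forecaster reasoned that the chlorophenyl ring began strongly twisted, since the chlorine and the neighbouring aryl group both opposed a flat shape, the adjacent aryl rings liked a splayed, partly face-to-face contact, and conjugation across C7-C2 pulled only weakly toward flatness. In the flat form, the forecaster judged, chlorine took the emptier side beside N1, where it met no hydrogen or substituent but pressed its electron density against the nitrogen lone pair, with the wide exterior angles of the five-membered ring easing some of that. On the other side, the forecaster pictured H5 pointing toward N9 and the ipso carbon of the aryl group, a real but modest clash that this group could relieve by tilting or twisting further. The forecaster also counted the loss of the contact between the aryl rings, set against a little regained conjugation. Adding these up, the forecaster settled on a moderate barrier, lower than the route carrying chlorine past the aryl group on N9 would give.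

Now to the calculation, taking the shape of the path first. Going through the plane brings C4 past N1 and C5 past N9. At the outset the twist about C7-C2 is about 85°, at the top 0°, at the finish about 80°. The guess of 58° for the twist at the start was about 27° too narrow. At the top the torsion C4-C7-C2-N9 comes to 180°, and C7-C2 is 1.48 Å at all three points. Now look at each flank in turn. Where C4 passes N1, Cl6···N1 closes to 2.89 Å at the top. At the top, where C5 meets N9, H5···C3 is down to 2.26 Å. At the top the angle C7-C2-N9 comes to 126°; it is 123° at the outset and 123° at the finish. The group joined through N9-C3 turns as well. The potential approximates ωB97M-V in def2-TZVPD.

With the shape in hand, turn to the cost you asked about. Numbers mean gas-phase electronic energy, measured from the starting form. The turn costs a barrier of 7.2 kcal/mol. The path was traced from a single initial conformer. The forecast of 6.5 kcal/mol for the barrier was 0.7 kcal/mol too low. The end minus the start is 0.3 kcal/mol, too little to call one the lower. The passage with C4 facing N9 was not computed.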